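`Cl[C:4]([CH:8]=[CH2:5])=[CH2:3].C1CC1[CH:2]=[O:1]`

Start with the ring. At the saddle point the reacting atoms form a ring of six: O1, C2, C3, C4, C8, C5. The shape there is endo.

Now the two molecules. One is `Cl[C:4]([CH:8]=[CH2:5])=[CH2:3]`. It carries chlorine on C4, with methylene ends at C3 and C5. The other is `C1CC1[CH:2]=[O:1]`, an aldehyde whose C2 holds a cyclopropyl group. I line them up.

Two bonds form. C3-C2 is a new bond between carbons. C5-O1 is a new bond from carbon to oxygen. I commit to that pairing, and the rest is bookkeeping. C3-C4 drops to a single bond. C8-C5 drops to a single bond. C2-O1 drops to a single bond. C4-C8 rises to a double bond. I check this against the product, `Cl[C:4]1=[CH:8][CH2:5][O:1][C@@H:2](C2CC2)[CH2:3]1`. Chlorine still stands on C4. The cyclopropyl group still stands on C2. Good.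

The saddle point and the minima on both sides were optimised at B3LYP-D3(BJ)/def2-SVP. Every other level is a single point on those geometries. I need a convention before any energy: unless something else is named, an energy here is an electronic energy at B3LYP-D3(BJ)/def2-SVP in the gas phase, and a barrier is counted from the separated molecules.

How high is the barrier? How far does the number differ between levels? And what does each say of the reaction energy?

I begin at the geometry's own level. The calculation finds a barrier in electronic energy above the separated molecules at B3LYP-D3(BJ)/def2-SVP in the gas phase that comes to 22.3 kcal/mol. Beside it stands a reaction energy in electronic energy between the separate, relaxed molecules of the two sides at B3LYP-D3(BJ)/def2-SVP in the gas phase that comes to -25.0 kcal/mol.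

Next I keep the name in front and exchange the basis set. On those geometries I get a barrier in electronic energy above the separated molecules at B3LYP-D3(BJ)/6-31G(d)//B3LYP-D3(BJ)/def2-SVP in the gas phase that comes to 21.9 kcal/mol. As for the shift, set against B3LYP-D3(BJ)/def2-SVP, B3LYP-D3(BJ)/6-31G(d)//B3LYP-D3(BJ)/def2-SVP moves the barrier, counted from the separated molecules, by 0.4 kcal/mol, which counts as about the same, both in electronic energy in the gas phase. For the two sides of the reaction I read a reaction energy in electronic energy between the separate, relaxed molecules of the two sides at B3LYP-D3(BJ)/6-31G(d)//B3LYP-D3(BJ)/def2-SVP in the gas phase that comes to -24.9 kcal/mol.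

Then the triple-zeta basis set. Here the computed value is a barrier in electronic energy above the separated molecules at B3LYP-D3(BJ)/def2-TZVP//B3LYP-D3(BJ)/def2-SVP in the gas phase that comes to 25.6 kcal/mol. Set against B3LYP-D3(BJ)/def2-SVP, B3LYP-D3(BJ)/def2-TZVP//B3LYP-D3(BJ)/def2-SVP raises the barrier, counted from the separated molecules, by 3.4 kcal/mol, both in electronic energy in the gas phase. With it comes a reaction energy in electronic energy between the separate, relaxed molecules of the two sides at B3LYP-D3(BJ)/def2-TZVP//B3LYP-D3(BJ)/def2-SVP in the gas phase that comes to -18.0 kcal/mol.

One level remains, with another functional and the same triple-zeta basis set. What does it make of this saddle point? It yields a barrier in electronic energy above the separated molecules at M06-2X/def2-TZVP//B3LYP-D3(BJ)/def2-SVP in the gas phase that comes to 27.2 kcal/mol. Its companion is a reaction energy in electronic energy between the separate, relaxed molecules of the two sides at M06-2X/def2-TZVP//B3LYP-D3(BJ)/def2-SVP in the gas phase that comes to -25.8 kcal/mol. For the shift, set against B3LYP-D3(BJ)/def2-SVP, M06-2X/def2-TZVP//B3LYP-D3(BJ)/def2-SVP raises the barrier, counted from the separated molecules, by 5.0 kcal/mol, both in electronic energy in the gas phase.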